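`CO[B-:2](OC)([c:5]1ccc(F)cc1)[N:4](C)[Cl:6]`

How high is the barrier of the step drawn below, and which numbers can its one saddle point carry?

Start with the atoms that react. B2 bears a formal negative charge and carries two methoxy groups, N4 and a fluorophenyl ring, bound through C5, with the fluorine para to C5. N4 carries a methyl group and Cl6 besides B2. The step is `CO[B-:2](OC)([c:5]1ccc(F)cc1)[N:4](C)[Cl:6]>>CO[B:2](OC)[N:4](C)[c:5]1ccc(F)cc1.[Cl-:6]`. On the right, N4 is bonded to B2, to its methyl group and to C5, B2 keeps both methoxy groups, and chloride stands free as an anion. So C5-N4 forms, while C5-B2 breaks and N4-Cl6 breaks.

As drawn, from left to right, this step is a shift of carbon from boron to nitrogen with loss of chloride.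

Three things are open. How high does the saddle point stand above the reactant? How does that number move from one kind of energy to the next? Where does the step end?

The setting, unless another is named: electronic energy, ωB97M-V/def2-TZVP//B3LYP-D3(BJ)/ma-def2-SVP (with p functions on hydrogen), a conductor-like polarizable continuum model of tetrahydrofuran, with a barrier measured from the reactant at its lowest located minimum; the geometries were optimised in that medium too.

Electronic energy comes first: the calculation finds a barrier of 22.6 kcal/mol in electronic energy above the reactant at its lowest located minimum at ωB97M-V/def2-TZVP//B3LYP-D3(BJ)/ma-def2-SVP (with p functions on hydrogen) in a conductor-like polarizable continuum model of tetrahydrofuran.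

Zero-point energy is the vibrational energy that a molecule keeps even in its lowest vibrational state. With that term included, the saddle point carries a barrier of 21.6 kcal/mol in electronic energy with zero-point energy above the reactant at its lowest located minimum at ωB97M-V/def2-TZVP//B3LYP-D3(BJ)/ma-def2-SVP (with p functions on hydrogen) in a conductor-like polarizable continuum model of tetrahydrofuran. Seen from the geometry level, going from electronic energy to electronic energy with zero-point energy at B3LYP-D3(BJ)/ma-def2-SVP (with p functions on hydrogen) in a conductor-like polarizable continuum model of tetrahydrofuran moves the barrier, counted from the reactant at its lowest located minimum, by 1.0 kcal/mol: the two values count as about the same.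

The next kind is enthalpy, and the step has a barrier of 21.7 kcal/mol in enthalpy above the reactant at its lowest located minimum at ωB97M-V/def2-TZVP//B3LYP-D3(BJ)/ma-def2-SVP (with p functions on hydrogen) in a conductor-like polarizable continuum model of tetrahydrofuran.

Free energy comes next, with all vibrations harmonic: the same saddle point stands at a barrier of 21.2 kcal/mol in free energy (harmonic, 1 atm) above the reactant at its lowest located minimum at ωB97M-V/def2-TZVP//B3LYP-D3(BJ)/ma-def2-SVP (with p functions on hydrogen) in a conductor-like polarizable continuum model of tetrahydrofuran. Here the geometry level says that going from electronic energy to free energy (harmonic, 1 atm) at B3LYP-D3(BJ)/ma-def2-SVP (with p functions on hydrogen) in a conductor-like polarizable continuum model of tetrahydrofuran lowers the barrier, counted from the reactant at its lowest located minimum, by 1.4 kcal/mol.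

What does the treatment of low modes do to this figure? With low modes after Grimme the calculation arrives at a barrier of 21.3 kcal/mol in free energy (low modes after Grimme, 1 atm) above the reactant at its lowest located minimum at ωB97M-V/def2-TZVP//B3LYP-D3(BJ)/ma-def2-SVP (with p functions on hydrogen) in a conductor-like polarizable continuum model of tetrahydrofuran.

And the standard state? Taken to the other standard state, the harmonic free energy is a barrier of 21.2 kcal/mol in free energy (harmonic, 1 M) above the reactant at its lowest located minimum at ωB97M-V/def2-TZVP//B3LYP-D3(BJ)/ma-def2-SVP (with p functions on hydrogen) in a conductor-like polarizable continuum model of tetrahydrofuran. The low-mode treatment in that standard state comes to a barrier of 21.3 kcal/mol in free energy (low modes after Grimme, 1 M) above the reactant at its lowest located minimum at ωB97M-V/def2-TZVP//B3LYP-D3(BJ)/ma-def2-SVP (with p functions on hydrogen) in a conductor-like polarizable continuum model of tetrahydrofuran.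

Where does the step lead once chloride has gone? The step has a reaction energy of -67.1 kcal/mol in electronic energy between the minima at the two ends of the path at ωB97M-V/def2-TZVP//B3LYP-D3(BJ)/ma-def2-SVP (with p functions on hydrogen) in a conductor-like polarizable continuum model of tetrahydrofuran. The same path shows a reaction energy of -75.5 kcal/mol in electronic energy between the minima at the two ends of the path at B3LYP-D3(BJ)/ma-def2-SVP (with p functions on hydrogen) in a conductor-like polarizable continuum model of tetrahydrofuran.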